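Notes on one step, for later. The forecaster saw the structures, the bonds that change, the level and the medium, and it saw no number of the calculation. Here is the step as drawn: `COC(=O)C[N+:3](=[CH2:7])[O-:6].O=C(C(F)(F)F)[CH:8]=[CH2:4]>>COC(=O)C[N:3]1[CH2:7][CH2:4][C@@H:8](C(=O)C(F)(F)F)[O:6]1`. The step drawn here, read from left to right, is a 1,3-dipolar cycloaddition of a nitrone to an alkene. Partner A is `[CH2:7]=[N+:3]([O-:6])CC(=O)OC`, which bears N3, O6 and C7, and partner B is `[CH2:4]=[CH:8]C(=O)C(F)(F)F`, which bears C4 and C8.

Reading the drawing first. In partner A, N3 carries a formal positive charge and O6 a formal negative one. C7 is a methylene end doubly bonded to N3, and the third substituent on N3 is a methylene group that bears the methyl ester group. In partner B, C4 is the terminal carbon of the double bond, and C8 carries the trifluoroacetyl group. Two bonds form, C7-C4 and O6-C8, so a five-membered ring closes through N3, C7, C4, C8 and O6. C7-N3 drops to a single bond, and C4-C8 drops to a single bond as well.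

The forecaster judged the trifluoromethyl ketone to be a very strong acceptor. It reasoned that this group should narrow the gap between the donor orbital of the nitrone and the acceptor orbital of the alkene, and it expected the barrier to benefit from that. It expected as well that part of the contact within the complex of the two partners would have to be given up on the way to the saddle point. The forecaster reasoned that C4 should be the electrophilic end of partner B, and it mistook C7 for the nucleophilic end of partner A, which in a nitrone is the oxygen. It expected the bond between those two carbons to run ahead at the saddle point. It expected O6-C8 to lag at the carbonyl-bearing C8. The forecaster reasoned that both bonds should still be distant from their product lengths, and it concluded that the transition state should be early.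

Now the calculation, beginning with the frontier orbitals of the two partners. Partner A has the HOMO of partner A at -6.3 eV at B3LYP-D3(BJ)/def2-SVP and the LUMO of partner A at -0.9 eV at B3LYP-D3(BJ)/def2-SVP. Partner B has the HOMO of partner B at -7.9 eV at B3LYP-D3(BJ)/def2-SVP and the LUMO of partner B at -2.7 eV at B3LYP-D3(BJ)/def2-SVP. The gap from the HOMO of partner A to the LUMO of partner B at B3LYP-D3(BJ)/def2-SVP, 3.6 eV, is smaller than the gap from the HOMO of partner B to the LUMO of partner A at B3LYP-D3(BJ)/def2-SVP, 7.0 eV.

Energies come next, and they need their convention spelled out. Unless something else is named, an energy here is a free energy (low modes after Grimme, 1 M) at ωB97M-V/def2-TZVP on geometries from B3LYP-D3(BJ)/def2-SVP in the gas phase, and a barrier is counted from the complex of the two partners. The path runs in one stage. The barrier in free energy (low modes after Grimme, 1 M) above the complex of the two partners in the gas phase, always with the saddle point and the minima on both sides as optimised at B3LYP-D3(BJ)/def2-SVP, comes to 8.3 kcal/mol at B3LYP-D3(BJ)/def2-SVP, 7.9 kcal/mol at B3LYP-D3(BJ)/6-31G(d), 10.0 kcal/mol at B3LYP-D3(BJ)/def2-TZVP, 11.6 kcal/mol at ωB97X-D/def2-TZVP and 12.2 kcal/mol at ωB97M-V/def2-TZVP. The blind forecast of 14.0 kcal/mol for the barrier in free energy (low modes after Grimme, 1 M) above the complex of the two partners at ωB97M-V/def2-TZVP//B3LYP-D3(BJ)/def2-SVP in the gas phase lies 1.8 kcal/mol over the calculated value and counts as a hit. For the whole step, the calculation has a reaction energy of -19.8 kcal/mol in free energy (low modes after Grimme, 1 M) between the minima at the two ends of the path at ωB97M-V/def2-TZVP//B3LYP-D3(BJ)/def2-SVP in the gas phase.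

Now the geometry of the saddle point, one forming bond at a time. Between the two carbons, the optimised structure has a C7-C4 distance of 2.02 Å at the transition state. The forecast of 2.15 Å for C7-C4 is 0.13 Å longer than the calculated value and counts as a hit. On the oxygen side, the same structure has an O6-C8 distance of 2.39 Å. The forecast of 2.45 Å for O6-C8 is 0.06 Å longer than the calculated value and counts as a hit. For scale, the path ends with a C7-C4 distance of 1.54 Å at the product end of the path and an O6-C8 distance of 1.44 Å.

The motion across the saddle point comes with a single imaginary frequency of 395i cm-1. C7-C4 makes up 93% of the stretching of the two forming bonds in the imaginary mode, and O6-C8 makes up 7% of the stretching of the two forming bonds in the imaginary mode.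

Charges and bond orders remain, and I want their definitions on record. The charges are IAO charges and the bond orders are of Wiberg's kind, in the IAO basis, at B3LYP-D3(BJ)/def2-SVP. Partner A has given up 0.16 e of charge at the transition state, and partner B has taken up 0.16 e of charge at the transition state. At the oxygen end of the dipole, the path has O6 with a charge of -0.49 e at the reactant end of the path and O6 with a charge of -0.39 e at the transition state.

How far have the bonds come? The new bonds show a bond order of 0.49 for C7-C4 and a bond order of 0.18 for O6-C8. Among the existing bonds, the same point has a bond order of 1.31 for C7-N3, a bond order of 1.44 for C4-C8 and a bond order of 1.31 for N3-O6. C7-C4 stands at 47% of its change in bond order, and O6-C8 stands at 18% of its change in bond order. The two forming bonds have made 32% of their change in bond order on average. At the transition state, C7-C4 is further along than O6-C8. Along the path C7-C4 changes before O6-C8. The blind forecast that the transition state would be early holds: the saddle point is early.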